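`O=[S:2]1(=O)[CH2:7][CH:10]=[CH:6][C:4](c2c(F)c(F)c(F)c(F)c2F)=[CH:9][CH2:3]1`

C7-S2 and C3-S2 are the two bonds to be broken in `O=[S:2]1(=O)[CH2:7][CH:10]=[CH:6][C:4](c2c(F)c(F)c(F)c(F)c2F)=[CH:9][CH2:3]1>>O=[S:2]=O.Fc1c(F)c(F)c(/[C:4](=[CH:6]/[CH:10]=[CH2:7])[CH:9]=[CH2:3])c(F)c1F`, and the other changes are changes of bond order along the carbon chain. As drawn, from left to right, this step is a cheletropic loss of sulfur dioxide from a 2,7-dihydrothiepine 1,1-dioxide to a hexa-1,3,5-triene whose middle double bond is cis along the chain. The reactant `O=[S:2]1(=O)[CH2:7][CH:10]=[CH:6][C:4](c2c(F)c(F)c(F)c(F)c2F)=[CH:9][CH2:3]1` is a seven-membered ring that runs S2, C7, C10, C6, C4, C9, C3 and back to S2. S2 is a sulfone sulfur: it bears two oxygen atoms and its two ring bonds to carbon. C7 and C3 are the methylene carbons attached to it, and each has one further carbon neighbour, C10 and C9 respectively. The ring holds two carbon-carbon double bonds, C10-C6 and C4-C9, joined through the single bond C6-C4. C6, C9 and C10 each bear one hydrogen, and C4 bears a pentafluorophenyl group. No bond forms between atoms that are apart in the reactant. S2 departs with its two oxygen atoms as sulfur dioxide, `O=S=O`, and the six ring carbons open into the chain of the triene `[CH2:7]=[CH:10]/[CH:6]=[C:4](\[CH:9]=[CH2:3])c1c(F)c(F)c(F)c(F)c1F`. In that triene C7-C10, C6-C4 and C9-C3 each rise to a double bond, while C10-C6 and C4-C9 each drop to a single bond. C7 and C3 are now terminal methylene ends, and the pentafluorophenyl group stands on the middle double bond. On geometries from B3LYP-D3(BJ)/def2-SVP throughout: electronic energies in the gas phase, with barriers from the reactant at its lowest located minimum. At B3LYP/def2-SVP this step's barrier is 19.1 kcal/mol, at B3LYP-D3(BJ)/def2-SVP 20.7 kcal/mol: a move by +1.6 kcal/mol. Among the 109 steps of its class computed alike the median move is +1.6 kcal/mol; between +0.8 kcal/mol and +1.8 kcal/mol lie eight of ten: this step lies inside that span. Take the barrier at B3LYP/def2-SVP of a next step computed alike and add the median of its class; the barrier at B3LYP-D3(BJ)/def2-SVP should lie within 0.8 kcal/mol of that: it held in eight of ten or more of these steps. This step itself: 19.1 kcal/mol at B3LYP/def2-SVP against 20.7 kcal/mol at B3LYP-D3(BJ)/def2-SVP, 1.6 kcal/mol apart; with the median added 20.7 kcal/mol, 0.0 kcal/mol apart: within the allowance. This step is itself among the 109 steps counted. On the same geometries the more reliable ωB97M-V/def2-TZVP gives this step a barrier of 37.7 kcal/mol.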